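Student: How do I read this step from the drawing, all the way to its barrier?

Tutor: Where between the two separate molecules and the finished ring does the transition state lie? Keep that question in mind and begin with the drawing: `COC(=O)C[C:5]#[N+:1][S-:2].c1coc([CH:4]=[O:9])n1>>COC(=O)C[C:5]1=[N:1][S:2][C@H:4](c2ncco2)[O:9]1`. As drawn, from left to right, this step is a 1,3-dipolar cycloaddition of a nitrile sulfide to a carbonyl group. Partner A is `COC(=O)C[C:5]#[N+:1][S-:2]`, which bears N1, S2 and C5, and partner B is `[O:9]=[CH:4]c1ncco1`, which bears C4 and O9.

Now read off what has to change. Two bonds form, C5-O9 and S2-C4. The product holds a five-membered ring. Inside that ring, C5-N1, drawn triple in partner A, stands as a double bond, and O9-C4 drops to a single bond. No bond is drawn as breaking outright. C5 carries a methylene group joined to the ester group, and C4 carries a hydrogen and an oxazole ring, attached through the ring carbon between its oxygen and nitrogen.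

Which way do the electrons go? Take the frontier orbitals of the separate partners: the gap from the HOMO of partner B to the LUMO of partner A at B3LYP-D3(BJ)/def2-SVP, 7.0 eV, is larger than the gap from the HOMO of partner A to the LUMO of partner B at B3LYP-D3(BJ)/def2-SVP, 3.5 eV. For the charges and bonds from here on, the bond orders are of Wiberg's kind, in the IAO basis and the charges are IAO charges, at B3LYP-D3(BJ)/def2-SVP. Partner A has given up 0.15 e of charge at the transition state, and partner B has taken up 0.15 e of charge at the transition state.

Now look at the geometry of the saddle point. The optimised structure has 1.93 Å for C5-O9 and 2.58 Å for S2-C4 at the transition state. Beside these stand C5-O9 measuring 1.37 Å at the product end of the path and S2-C4 measuring 1.89 Å. How far have the two new bonds come in bond order? The bond order of C5-O9 at the transition state, 0.32, and that of S2-C4, 0.34, are about the same, and on average the two forming bonds stand at 34% of their change in bond order at the transition state. Does the change run in one sweep along the path, or in separate parts? Along the path the bonds change in one stage, with a synchronicity of 0.94 at the transition state. That brings us back to the opening question: this is an early transition state.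

The energy comes at the end of the walk. How high is the climb, and where does the step finish? The setting, unless another is named: electronic energy, ωB97M-V/def2-TZVP//B3LYP-D3(BJ)/def2-SVP, the gas phase, with a barrier measured from the complex of the two partners. The calculation gives an 11.0 kcal/mol barrier in electronic energy above the complex of the two partners at ωB97M-V/def2-TZVP//B3LYP-D3(BJ)/def2-SVP in the gas phase. The path closes with a reaction energy that comes to -30.9 kcal/mol in electronic energy between the minima at the two ends of the path at ωB97M-V/def2-TZVP//B3LYP-D3(BJ)/def2-SVP in the gas phase.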